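`CC(C)Oc1cccc[n:1]1.[CH2:5]1[O:8][O:6]1`

Which groups sit on or next to the reacting atoms? N1 is the ring nitrogen of a pyridine, and the carbon beside it carries the isopropoxy group. O8 stands in a three-membered ring with O6 and C5, and C5 carries only hydrogens. The step as drawn is `CC(C)Oc1cccc[n:1]1.[CH2:5]1[O:8][O:6]1>>CC(C)Oc1cccc[n+:1]1[O-:8].[CH2:5]=[O:6]`.

As drawn, from left to right, this step is an oxidation of a pyridine at nitrogen to its N-oxide by a dioxirane.

In the drawing, N1-O8 forms, O8-O6 and O8-C5 break, and O6-C5 rises to a double bond. What may be expected from that before any energy is known? From the structures one would expect the lone pair of N1 to attack O8. The forecaster reasoned that the isopropoxy group would make N1 a somewhat poorer nucleophile than the nitrogen of a plain pyridine and would also get in the way of the approaching peroxide. That should raise the barrier a little. The forecaster judged that a peroxide bare of alkyl groups on C5 would be a very reactive oxidant, and that this should outweigh both effects. The forecaster argued that breaking O8-O6 and O8-C5 would cost less than the new carbon-oxygen double bond and N1-O8 would repay. It expected the isopropoxy group to trim that gain slightly by making N1 a poorer donor. Overall the step should clearly release energy.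

How high is the saddle point, and counted from where? Unless something else is named, an energy here is an electronic energy at ωB97M-V/def2-TZVP on geometries from B3LYP-D3(BJ)/def2-SVP in the gas phase and a barrier is counted from the separated molecules. The calculation arrives at a barrier that comes to 22.6 kcal/mol above the separated molecules, in electronic energy at ωB97M-V/def2-TZVP//B3LYP-D3(BJ)/def2-SVP in the gas phase.

The blind forecast of 12.0 kcal/mol for the barrier in electronic energy above the separated molecules at ωB97M-V/def2-TZVP//B3LYP-D3(BJ)/def2-SVP in the gas phase came out 10.6 kcal/mol too low.

Is that bare figure enough? Zero-point energy is the first thing to check, and with it the step shows a barrier that comes to 23.0 kcal/mol above the separated molecules, in electronic energy with zero-point energy at ωB97M-V/def2-TZVP//B3LYP-D3(BJ)/def2-SVP in the gas phase.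

The enthalpy of activation is the heat that must go in, at constant pressure, to take the separated molecules up to the saddle point. Here the calculation has a barrier that comes to 22.8 kcal/mol above the separated molecules, in enthalpy at ωB97M-V/def2-TZVP//B3LYP-D3(BJ)/def2-SVP in the gas phase.

What about free energy? The harmonic treatment yields a barrier that comes to 34.5 kcal/mol above the separated molecules, in free energy (harmonic, 1 atm) at ωB97M-V/def2-TZVP//B3LYP-D3(BJ)/def2-SVP in the gas phase. And the low modes? Their treatment leads to a barrier that comes to 34.9 kcal/mol above the separated molecules, in free energy (low modes after Grimme, 1 atm) at ωB97M-V/def2-TZVP//B3LYP-D3(BJ)/def2-SVP in the gas phase. And the standard state? The harmonic figure then becomes a barrier that comes to 32.6 kcal/mol above the separated molecules, in free energy (harmonic, 1 M) at ωB97M-V/def2-TZVP//B3LYP-D3(BJ)/def2-SVP in the gas phase. The last variant is a barrier that comes to 33.0 kcal/mol above the separated molecules, in free energy (low modes after Grimme, 1 M) at ωB97M-V/def2-TZVP//B3LYP-D3(BJ)/def2-SVP in the gas phase.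

Where does the step lead? The path closes with a reaction energy that comes to -21.2 kcal/mol between the minima at the two ends of the path, in electronic energy at ωB97M-V/def2-TZVP//B3LYP-D3(BJ)/def2-SVP in the gas phase. The geometry method reports a reaction energy that comes to -28.5 kcal/mol between the minima at the two ends of the path, in electronic energy at B3LYP-D3(BJ)/def2-SVP in the gas phase. The products and reactants, taken apart, show a reaction energy that comes to -19.6 kcal/mol between the separate, relaxed molecules of the two sides, in electronic energy at ωB97M-V/def2-TZVP//B3LYP-D3(BJ)/def2-SVP in the gas phase.

The blind forecast of -34.0 kcal/mol for the reaction energy in electronic energy between the separate, relaxed molecules of the two sides at ωB97M-V/def2-TZVP//B3LYP-D3(BJ)/def2-SVP in the gas phase came out 14.4 kcal/mol too low.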